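`[H]/N=[C:8](\N)[C:2](=[O:9])[N:5](C)O`

Three bonds have to be made or broken here, N5-C8, C2-C8 and N5-C2, and a fourth, C2-O9, is drawn differently on the two sides: `[H]/N=[C:8](\N)[C:2](=[O:9])[N:5](C)O>>[O+:9]#[C-:2].[H]/N=[C:8](\N)[N:5](C)O`. What is called its class here: steps of two public data sets, computed anew, whose bonds form, break and change in order between the same elements and in the same pattern as this one's.

The reactant, `[H]/N=[C:8](\N)[C:2](=[O:9])[N:5](C)O`, is a single open-chain molecule with two neighbouring carbons at its centre. C8 is an amidine carbon: it carries a double bond to a nitrogen that bears one hydrogen, and a single bond to an amino nitrogen. Its third bond runs to C2. C2 is a carbonyl carbon with O9 as its oxygen, and its remaining bond runs to N5. N5 carries a methyl group and a hydroxyl group, so this end of the molecule is a hydroxamic acid unit. C2 therefore stands between C8 and N5 as drawn, with the whole amidine unit on one side and the substituted nitrogen on the other.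

In this one step, C2-C8 breaks and N5-C2 breaks, and these are the two bonds that hold C2 in the chain. O9 stays on C2. The amino nitrogen, the imine nitrogen, the methyl group and the hydroxyl group keep their places. At the saddle point, three of the four labelled atoms form a ring, and a bond that changes lies outside it.

Two molecules come out of the step. One is carbon monoxide, `[C-:2]#[O+:9]`, in which C2 bears only O9, drawn with a triple bond, a negative formal charge on C2 and a positive one on O9. The other is `[H]/N=[C:8](\N)[N:5](C)O`, whose new bond is N5-C8: C8 now bears N5 where it bore C2.

Electronic energies in the gas phase, barriers from the minimum at the reactant end of the path; both levels on geometries from B3LYP-D3(BJ)/def2-SVP. At M06-2X/def2-TZVP this step's barrier is 87.2 kcal/mol, at ωB97M-V/def2-TZVP 86.6 kcal/mol: a move by -0.6 kcal/mol. That move has a median of +0.1 kcal/mol in its class (58 steps computed alike) and runs from -0.9 kcal/mol to +0.8 kcal/mol in eight of ten: this step lies inside that span. A small median move, +0.1 kcal/mol: what counts on a next step of this class computed alike is the allowance, 1.0 kcal/mol around the barrier at M06-2X/def2-TZVP with the median added: it held in eight of ten or more of these steps. This step's own sum, 87.3 kcal/mol, misses its barrier at ωB97M-V/def2-TZVP by 0.7 kcal/mol: within the allowance; taken as it is, the barrier at M06-2X/def2-TZVP misses that at ωB97M-V/def2-TZVP by 0.6 kcal/mol; this step is itself among the 58 steps counted.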